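The bonds that have to be made and broken stand in the labels of the reaction `CC1=CC[CH2:8][C@H:2]1[OH:4]>>C/C(=C/C[CH3:8])[CH:2]=[O:4]`. This step is classed by the bonds that change in it: a carbon-hydrogen bond forms, a carbon-carbon bond breaks, a hydrogen-oxygen bond breaks and a carbon-oxygen single bond becomes a double bond; the other members are steps that start from one molecule, taken from two public data sets and computed anew, that share this pattern. For the class it counts which bonds change and which of them share an atom, nothing else in the molecule; no member has more than 10 non-hydrogen atoms. The bond to be made is C8-H4, the bonds to be broken are O4-H4 and C8-C2, and C2-O4 rises to a double bond. The reactant is a five-membered carbocycle with one double bond in the ring. One carbon of that double bond bears a methyl group and is bonded to C2. C2 bears the hydroxyl group, made up of O4 and H4, and one hydrogen of its own, and it is bonded to the methylene carbon C8. C8 bears two hydrogens and links C2 to a second ring methylene, which is bonded to the other carbon of the double bond. C8-C2 is a bond of the ring, and its loss opens the ring. At the saddle point the reacting atoms C8, C2, O4 and H4 form a ring of four atoms. The product is an open-chain unsaturated aldehyde in which C2 is the carbonyl carbon, double-bonded to O4 and bearing one hydrogen, and C8 is now a terminal methyl group that carries the former H4. The two barriers are taken from the minimum at the reactant end of the path; one level serves throughout, B3LYP-D3(BJ)/def2-SVP in the gas phase, for geometries and harmonic frequencies too; in this class one molecule passes through the saddle point. Zero-point energy is what a molecule's vibrations keep at absolute zero; a barrier takes in its change from starting point to saddle point. This step has an electronic barrier of 84.0 kcal/mol; with zero-point energy it stands at 79.0 kcal/mol: a correction of -5.0 kcal/mol. 191 steps of the class are counted: their median correction is -4.9 kcal/mol, and four of five run from -5.7 kcal/mol to -3.9 kcal/mol; this step's correction lies inside that range. With 4.9 kcal/mol taken off, the electronic barrier met the barrier with zero-point energy within 1.0 kcal/mol in at least four of five counted steps; the same serves for a further step of the class. Here: 84.0 kcal/mol less 4.9 kcal/mol leaves 79.1 kcal/mol, against 79.0 kcal/mol computed: 0.1 kcal/mol apart, inside the margin.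

How often such an estimate holds was counted on some computed cases of the class; for further cases it may hold less often.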